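Look at the groups on the reacting atoms in this drawing: `O=c1o[cH:5][cH:4][cH:3][c:6]1C(F)(F)F.CO[C:8]#[C:2]C>>CO[C:8]1=[C:2](C)[C@:6]2(C(F)(F)F)C(=O)O[C@H:5]1[CH:4]=[CH:3]2`. C6 carries the trifluoromethyl group and stands next to the ring carbonyl carbon. C5 is bonded to the ring oxygen. On the other partner, C8 bears the methoxy group and C2 the methyl group. What must change? Two bonds form, C6-C2 and C5-C8. The product shows double bonds at C3-C4 and C2-C8, and the carbonyl carbon and ring oxygen bridge C5 and C6.

The step drawn here, read from left to right, is a Diels-Alder reaction of a 2-pyrone with an alkyne.

What would you expect for the climb? The forecaster reasoned, mistakenly, that the ring carbonyl and the trifluoromethyl group would make C6 strongly electrophilic; the electrophilic end of this diene is in fact the far one, C5. It reasoned that the methoxy group would make C2 the nucleophilic carbon, and, from its mistaken view of C6, that pairing C2 with C6 would ease the barrier. The forecaster argued that the pyrone must give up its delocalisation, and that the trifluoromethyl group would add a cost at C6. For the energy of the whole step, two new sigma bonds in place of two pi bonds should pay strongly. The forecaster thought that the bridged product and the lost delocalisation would hand part of that gain back.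

How high is it, then? What follows is electronic energy at ωB97M-V/def2-TZVP on geometries from B3LYP-D3(BJ)/def2-SVP in the gas phase wherever nothing else is named, with each barrier counted from the separated molecules. The calculation arrives at a 23.6 kcal/mol barrier in electronic energy above the separated molecules at ωB97M-V/def2-TZVP//B3LYP-D3(BJ)/def2-SVP in the gas phase. The blind forecast of 23.0 kcal/mol for the barrier in electronic energy above the separated molecules at ωB97M-V/def2-TZVP//B3LYP-D3(BJ)/def2-SVP in the gas phase came out 0.6 kcal/mol too low, which counts as a hit.

Where does the count start? Move the zero and you read a 31.6 kcal/mol barrier in electronic energy above the complex of the two partners at ωB97M-V/def2-TZVP//B3LYP-D3(BJ)/def2-SVP in the gas phase. And how far apart do the two zeros lie on the level that made the geometries? Counted from the complex of the two partners the barrier in electronic energy at B3LYP-D3(BJ)/def2-SVP in the gas phase is 10.4 kcal/mol higher than counted from the separated molecules. Keep basis-set superposition in mind: with a double-zeta basis, partners that sit close use each other's basis functions, so the complex and the saddle point both come out a few kcal/mol too low relative to the separated molecules.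

Now hold the geometries still and change the level. The barrier in electronic energy above the separated molecules in the gas phase, always with the saddle point and the minima on both sides as optimised at B3LYP-D3(BJ)/def2-SVP, comes to 15.8 kcal/mol at B3LYP-D3(BJ)/def2-SVP, 19.7 kcal/mol at M06-2X/6-31G(d), 22.4 kcal/mol at ωB97X-D/6-311+G(d,p), 20.8 kcal/mol at ωB97X-D/def2-SVP and 23.6 kcal/mol at ωB97M-V/def2-TZVP. What does each move away from the geometry's own level amount to? Set against B3LYP-D3(BJ)/def2-SVP, M06-2X/6-31G(d)//B3LYP-D3(BJ)/def2-SVP raises the barrier, counted from the separated molecules, by 3.9 kcal/mol, both in electronic energy in the gas phase. Next, set against B3LYP-D3(BJ)/def2-SVP, ωB97X-D/def2-SVP//B3LYP-D3(BJ)/def2-SVP raises the barrier, counted from the separated molecules, by 5.0 kcal/mol, both in electronic energy in the gas phase. Finally, set against B3LYP-D3(BJ)/def2-SVP, ωB97X-D/6-311+G(d,p)//B3LYP-D3(BJ)/def2-SVP raises the barrier, counted from the separated molecules, by 6.6 kcal/mol, both in electronic energy in the gas phase.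

Where does the step lead? The step has a reaction energy of -31.3 kcal/mol in electronic energy between the minima at the two ends of the path at B3LYP-D3(BJ)/def2-SVP in the gas phase. It also has a reaction energy of -36.5 kcal/mol in electronic energy between the minima at the two ends of the path at ωB97M-V/def2-TZVP//B3LYP-D3(BJ)/def2-SVP in the gas phase. You also find a reaction energy of -45.4 kcal/mol in electronic energy between the separate, relaxed molecules of the two sides at ωB97M-V/def2-TZVP//B3LYP-D3(BJ)/def2-SVP in the gas phase. The blind forecast of -27.0 kcal/mol for the reaction energy in electronic energy between the separate, relaxed molecules of the two sides at ωB97M-V/def2-TZVP//B3LYP-D3(BJ)/def2-SVP in the gas phase came out 18.4 kcal/mol too high.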